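`[Pd+:4]<-1(<-[P:3](C)(C)CC[P:2]1(C)C)[CH2:5][CH2:6]c1c([C@H]2C(NC(O2)=O)=O)c(ccc1)O/C=C/C`

I start with what does not change. The benzene ring stays on both sides, with three neighbouring carbons substituted. The middle one carries an oxazolidinedione ring, attached through that ring's stereocentre carbon. The outer two carry a propenyloxy group and the chain at C6. The propenyl double bond stays untouched, and P2 and P3 stay on the metal, joined by their ethane bridge. Here is the step: `[Pd+:4]<-1(<-[P:3](C)(C)CC[P:2]1(C)C)[CH2:5][CH2:6]c1c([C@H]2C(NC(O2)=O)=O)c(ccc1)O/C=C/C>>[PdH+:4]<-1<-2(<-[P:3](C)(CC[P:2]1(C)C)C)<-[CH2:5]=[CH:6]2c1c(c(O/C=C/C)ccc1)[C@@H]1OC(=O)NC1=O`.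

As drawn, the step is a beta-hydride elimination at cationic palladium. I read the metal first. In the starting complex Pd4 holds bis(dimethylphosphino)ethane. Beside the two phosphorus atoms I see C5 bonded to Pd4, and C6 is its neighbour, carrying H6 and the aryl ring. I want numbers for this reading. The source of energies and coordinates is a neural network potential, OrbMol v2.

Now I track the atoms that move. By the drawing, Pd4-H6 forms, and C6-H6 breaks; C6 joins Pd4 as part of the bound alkene. H6 travels from carbon to metal, while C5 and C6 stay bonded to each other throughout.

The drawing leaves me some questions. Where does H6 sit at the start? It is not drawn, but at the start H6 and C6 are already held by Pd4, an agostic contact. Which groups stand opposite each other on the metal? At the start C5 stands across Pd4 from P2, at the end the former H6 from P3, and no rearranged form was examined.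

Now I walk through the shape. How far has H6 gone at the saddle point? Before the step C6-H6 is 1.17 Å, at the saddle point 1.69 Å, and at the transition state Pd4-H6 is 1.59 Å, after the step 1.58 Å. How does the metal hold the two chain carbons? Pd4-C6 is 2.36 Å before the step and 2.27 Å at the transition state. Pd4-C5 is 2.15 Å at the transition state, against 2.03 Å before the step and 2.28 Å after the step. What happens inside the chain? Before the step C5-C6 is 1.50 Å, at the saddle point 1.41 Å, after the step 1.36 Å. What do the phosphorus atoms do? Pd4-P3 moves from 2.23 Å through 2.32 Å at the saddle to 2.35 Å, and Pd4-P2 stands at 2.28 Å in the transition structure, against 2.35 Å before the step and 2.23 Å after the step. Where does H6 lie relative to P2? At the transition state the angle P2-Pd4-H6 is 91°, after the step 78°.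

That gives me the shape at all three points. What does the climb cost? I check my footing first. OrbMol v2 imitates ωB97M-V/def2-TZVPD, and a small network trained at that level on similar steps corrected the electronic energies. The system holds one positive charge overall, and the counterion was left out. Barriers count from the first minimum, in gas-phase electronic energy. The path crosses a saddle point 6.0 kcal/mol above the start. A single initial conformer underlies the barrier. Where does the path end? The second minimum sits 2.4 kcal/mol above the first. I keep one caution in mind. Zero-point energy is missing from the electronic energies, and a hydrogen moves in this step.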